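`COC(=O)[N-:7]/[N+:3](C)=[N:1]/C.N#CC[CH:8]=[CH2:9]`

Start with the bonds. N1-C8 and N7-C9 have to form, while N1-N3 drops to a single bond and C8-C9 drops to a single bond. The chain N1, N3, N7 of `COC(=O)[N-:7]/[N+:3](C)=[N:1]/C` closes onto C8 and C9 of `N#CC[CH:8]=[CH2:9]`. The product `COC(=O)[N:7]1[CH2:9][C@H:8](CC#N)[N:1](C)[N:3]1C` holds a five-membered ring. Read the ends with care: N1 carries a methyl group and attaches to C8, the carbon with the cyanomethyl group, and N7 attaches to C9, the methylene end. N3 carries the other methyl group and the positive formal charge, N7 the negative one.

Now the one change. Put the trifluoroacetyl group in place of the methoxycarbonyl group and you have `C/[N:1]=[N+:3](\C)[N-:7]C(=O)C(F)(F)F`. Where does the change sit? On N7, an atom that gains a bond in this step. Both groups join N7 through a carbonyl carbon. What differs is the next atom out: the oxygen of the methoxy end in one member, the trifluoromethyl carbon in the other. The two methyl groups and the alkene partner stay as they were.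

Three questions, then. Does the barrier move, and in which direction? Do N7-C9 and N1-C8 stand differently at the transition state? Does the end of the step move too?

Take the energies. What follows is electronic energy at ωB97M-V/def2-TZVP on geometries from B3LYP-D3(BJ)/def2-SVP in the gas phase wherever nothing else is named, with each barrier counted from the separated molecules. Each member's transition state is the endo one; the exo paths are not compared here. How high is each barrier? Going from the trifluoroacetyl member to the methoxycarbonyl member lowers the barrier in electronic energy above the separated molecules at ωB97M-V/def2-TZVP//B3LYP-D3(BJ)/def2-SVP in the gas phase by 2.0 kcal/mol, from 14.0 kcal/mol to 12.0 kcal/mol.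

Now look inside each transition state. Bond orders are Wiberg bond orders in the IAO basis and charges are IAO charges, at B3LYP-D3(BJ)/def2-SVP. The group stands on N7. The bond to ask about next is N7-C9, set beside N1-C8. How do these two stand in the trifluoroacetyl member? At the transition state of the trifluoroacetyl member, N7-C9 and N1-C8 are about equally far along. And how evenly do the two forming bonds change in each member? The synchronicity at the transition state of the methoxycarbonyl member, 0.91, is smaller than that at the transition state of the trifluoroacetyl member, 0.97.

Look across the reacting atoms of the two members: the two members are about the same in the mean share of their change in bond order that the two forming bonds have made, the charge on N1, the charge on N7, the charge on C8 and the charge on C9, all at the transition state. Where on the path does the saddle point stand? The transition state is central in both members.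

Where does the step end? The reaction energy in electronic energy between the separate, relaxed molecules of the two sides at ωB97M-V/def2-TZVP//B3LYP-D3(BJ)/def2-SVP in the gas phase for the methoxycarbonyl member, -45.3 kcal/mol, is higher than that for the trifluoroacetyl member, -47.1 kcal/mol.

Last, take the level that supplied the geometries: the barrier in electronic energy above the separated molecules at B3LYP-D3(BJ)/def2-SVP in the gas phase for the trifluoroacetyl member, 4.5 kcal/mol, and that for the methoxycarbonyl member, 3.9 kcal/mol, are about the same.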